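Start with what is drawn. The diazo compound `CN(C)C(=O)[CH:3]=[N+:6]=[N-:5]` carries the dimethylamide group on C3. The alkyne is `C#CCOCC` in the ethoxy member and `C#CCCOC` in the methoxymethyl member. For the ethoxy member the whole step reads `CN(C)C(=O)[CH:3]=[N+:6]=[N-:5].CCOC[C:9]#[CH:4]>>CCOC[C:9]1=[CH:4][N:5]=[N:6][C@H:3]1C(=O)N(C)C`. C4 is the end carbon of the triple bond and still bears its hydrogen, while C9 is the inner carbon and bears the side chain. Two bonds form, C3-C9 and N5-C4. C3-N6 drops to a single bond, C4-C9 drops from a triple to a double bond, and a ring of five atoms closes in the drawn product.

The one change lies in the side chain. In the ethoxy member one methylene stands between C9 and the ether oxygen, with an ethyl group beyond the oxygen. In the methoxymethyl member two methylenes stand there, with a methyl group beyond the oxygen. The chain therefore sits on a reacting atom, but its oxygen forms no bond in this step. The surroundings of C3, C4, N5 and N6 are drawn alike in both members.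

The forecaster reasoned that an oxygen one methylene from the triple bond would pull electron density out of the alkyne. It reasoned that this pull would make the alkyne a slightly better partner for the nitrogen end of the diazo compound, mistaking that for the nucleophilic end, which in a diazo compound is the carbon. It reasoned that a second methylene would dilute the pull and leave an alkyne much like a plain alkyl-substituted one. The forecaster expected the ethoxy member to have the slightly lower barrier, but it judged the gap small enough to call the two barriers the same.

The level is ωB97M-V/def2-TZVP//B3LYP-D3(BJ)/def2-SVP in the gas phase, the energies are given in electronic energy and a barrier is counted from the separated molecules, unless something else is named. The blind forecast that the two barriers would come out about the same does not hold: the barrier in electronic energy above the separated molecules at ωB97M-V/def2-TZVP//B3LYP-D3(BJ)/def2-SVP in the gas phase for the ethoxy member, 19.0 kcal/mol, is lower than that for the methoxymethyl member, 21.5 kcal/mol. As for the size of the difference, the blind forecast of 0.5 kcal/mol for the gap between the two barriers in electronic energy above the separated molecules at ωB97M-V/def2-TZVP//B3LYP-D3(BJ)/def2-SVP in the gas phase came out 2.0 kcal/mol too small. In the calculation, the barrier in electronic energy above the separated molecules at ωB97M-V/def2-TZVP//B3LYP-D3(BJ)/def2-SVP in the gas phase of the methoxymethyl member lies 2.5 kcal/mol above that of the ethoxy member.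

Now to the transition state of each member. In both, the reacting atoms form a ring of five atoms, and the carbonyl group on C3 is s-trans, with its oxygen on the side of its bond to C3 away from the double bond C3-N6. By bond order is meant the Wiberg bond order in the IAO basis, by charge the IAO charge, at B3LYP-D3(BJ)/def2-SVP. The chain hangs on C9, and the bond to ask about next is C3-C9, then its partner N5-C4. At the transition state of the methoxymethyl member, C3-C9 and N5-C4 are about equally far along. Across the pair, the two members are about the same in the mean share of their change in bond order that the two forming bonds have made, the charge on C3, the charge on N5, the charge on C9, the charge on C4 and the synchronicity, all at the transition state. As to the place of the saddle point on the path, the transition state is early in both members.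

On the product side, with the ring closed, the reaction energy in electronic energy between the separate, relaxed molecules of the two sides at ωB97M-V/def2-TZVP//B3LYP-D3(BJ)/def2-SVP in the gas phase for the ethoxy member, -52.5 kcal/mol, and that for the methoxymethyl member, -52.3 kcal/mol, are about the same. With the method that supplied the geometries, the barrier in electronic energy above the separated molecules at B3LYP-D3(BJ)/def2-SVP in the gas phase for the ethoxy member, 12.6 kcal/mol, is lower than that for the methoxymethyl member, 15.7 kcal/mol.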